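In `C[C@@H:5]1[C:6](=O)[CH:8]=[C:7]1c1ccc([N+](=O)[O-])cc1>>C/[CH:5]=[C:7](/c1ccc([N+](=O)[O-])cc1)[CH:8]=[C:6]=O`, the groups on the reacting atoms can be read directly from the drawing. C5 is a stereogenic carbon that bears a methyl group and one hydrogen. Its neighbour C7 bears a phenyl ring with a nitro group in the para position, and C7 is doubly bonded to C8, which carries one hydrogen. C6 is a carbonyl carbon, joined to C5 on one side and to C8 on the other. The reactant is a ketone whose carbonyl group lies in a four-membered all-carbon ring. The ring opens when C6-C5, the bond between the carbonyl carbon and the methyl-bearing carbon, breaks. C7-C5 rises to a double bond, C8-C7 drops to a single bond, and C6-C8 rises to a double bond. The open-chain product is a ketene at C6, which is now doubly bonded to both C8 and its oxygen. C5 is now an alkene carbon, and the double bond it shares with C7 is stereogenic.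

We have computed 40 reactions of this reaction's class ourselves and counted them into a card (a summary in numbers, counted over reactions of one class); as drawn, each of them is an electrocyclic ring opening of a cyclobutenone to a vinylketene; they all start from a 4-methylcyclobutenone with a group at position 3; the card takes, of each reaction, the path that forms the new stereogenic double bond in the (E) form. Measured from the minimum at the reactant end of the path, every barrier here is an electronic energy at ωB97M-V/def2-TZVP//B3LYP-D3(BJ)/def2-SVP in the gas phase. On the card the middle eight tenths of the barriers run from 28.8 kcal/mol to 32.1 kcal/mol, around a median of 31.4 kcal/mol. Tried on its own members, each left out in turn, the median of the others misses the calculated barrier by 1.0 kcal/mol on the mean; 78% of these estimates lie within two kcal/mol. Estimated from the other members alone, this reaction's barrier is 31.4 kcal/mol. 31.2 kcal/mol is the barrier from this reaction's own calculation. That lies inside the span of the card's middle eight tenths. The estimate is 0.2 kcal/mol too high; this miss is smaller than the card's mean error, 1.0 kcal/mol. At the saddle point, C6-C5 spans 2.09 Å to 2.14 Å over the card's middle eight tenths, is estimated at 2.11 Å and calculated at 2.10 Å.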